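`C[S@+:4]([CH2-:1])[CH2:8][CH2:9]c1ccoc1`

The bonds to be made and broken are H9-C1, H9-C9 and C8-S4, in the reaction `C[S@+:4]([CH2-:1])[CH2:8][CH2:9]c1ccoc1>>C[S:4][CH3:1].c1cc([CH:9]=[CH2:8])co1`. As drawn, from left to right, this step is an alpha',beta elimination of a free sulfonium ylide over five centres, the ylide carbon taking the beta hydrogen, giving an alkene and a sulfide. The reactant, `C[S@+:4]([CH2-:1])[CH2:8][CH2:9]c1ccoc1`, is a sulfonium ylide with a formal positive charge on S4 and a formal negative charge on C1, which also bears two hydrogens. S4 carries three carbon substituents: a methyl group, C1, and C8 of a two-carbon chain. These three groups differ, which makes S4 a stereocentre, and the drawing gives it a defined configuration. C8 is a methylene carbon bonded to S4 and C9. C9 is also a methylene carbon, with H9 as one of its two hydrogens, and its remaining bond goes to a furan ring, at a ring carbon that has no bond to the ring oxygen. H9-C9 breaks and H9-C1 forms; C8-S4 breaks as well. New in `C[S:4][CH3:1]`, dimethyl sulfide, is the methyl group made of C1 and the former H9, and S4, now neutral, bears two methyl groups. C9-C8 rises to a double bond in `[CH2:8]=[CH:9]c1ccoc1`, a vinylfuran, where C8 is a methylene end and C9 bears one hydrogen and the furan ring. Both barriers start from the reactant at its lowest located minimum; B3LYP-D3(BJ)/def2-SVP is the level of geometries, harmonic frequencies and energies alike; the gas is ideal, 1 atm, 298.15 K; in this class one molecule passes through the saddle point. Zero-point energy, thermal enthalpy and entropy all change on the way up; the first two changes, and minus the temperature times the third, make the electronic barrier a free energy of activation. The correction of -1.8 kcal/mol carries this step's electronic barrier, 10.2 kcal/mol, to the barrier in free energy, 8.4 kcal/mol. The class is counted over 62 steps: their median correction is -1.9 kcal/mol, and four in five of them fall between -2.4 kcal/mol and -1.3 kcal/mol; the step told here lies inside that range. On a further step of the class take 1.9 kcal/mol off the electronic barrier and keep a margin of 0.6 kcal/mol: that held in at least four of five counted steps. Checked on this step itself: 8.3 kcal/mol from the rule, 8.4 kcal/mol from the calculation, a distance of 0.1 kcal/mol, inside the margin. With the geometries unchanged, a better level, ωB97M-V/def2-TZVP, gives this step an electronic barrier of 17.8 kcal/mol.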